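The oxazol-2-yl member: `CO[B:6](OC)[CH2:1][C:2]#[CH:7].c1coc(C[CH:3]=[O:4])n1>>CO[B:6](OC)[O:4][C@H:3](Cc1ncco1)[CH:7]=[C:2]=[CH2:1]`. The difluoromethyl member: `CO[B:6](OC)[CH2:1][C:2]#[CH:7].FC(F)C[CH:3]=[O:4]>>CO[B:6](OC)[O:4][C@@H:3](CC(F)F)[CH:7]=[C:2]=[CH2:1]`.

Taken from left to right as drawn, each of the two reactions is a propargylboration of an aldehyde, in which the far end of the triple bond takes the carbonyl carbon over a ring of six.

Same in both: the boron partner on the left-hand side, `CO[B:6](OC)[CH2:1][C:2]#[CH:7]`. B6 carries two methoxy groups and the methylene carbon C1; C1 is attached to C2, and C7 is the terminal carbon of the triple bond. Beside it on the left stands an aldehyde, with carbonyl carbon C3 double-bonded to O4. The right-hand side is one molecule in each reaction: `CO[B:6](OC)[O:4][C@H:3](Cc1ncco1)[CH:7]=[C:2]=[CH2:1]` for the oxazol-2-yl member and `CO[B:6](OC)[O:4][C@@H:3](CC(F)F)[CH:7]=[C:2]=[CH2:1]` for the difluoromethyl member.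

Reading the labels, for both reactions at once: C7-C3 forms, B6-O4 forms, and C1-B6 breaks. Bond orders change in the drawing too: O4-C3 drops to a single bond, C2-C1 rises to a double bond, and C7-C2 drops from a triple to a double bond.

The one changed group hangs on the aldehyde's methylene carbon, the carbon bonded to C3. In the oxazol-2-yl member it is a five-membered ring, attached through the ring carbon between its oxygen and its nitrogen. In the difluoromethyl member it is a carbon with two fluorines and one hydrogen. On both sides of each reaction that methylene carbon stands between the group and C3, so the group is further off: neither on an atom whose bonds change nor next to one.

Either member's reaction energy is a difference between the separate, relaxed molecules of the two sides: right-hand side less left-hand side; what is compared throughout is the reaction energy at B3LYP-D3(BJ)/def2-SVP in the gas phase; neither kind of energy has structures of its own: structures and harmonic frequencies are those of B3LYP-D3(BJ)/def2-SVP; a difference of 1.0 kcal/mol or less is too close to call; above that, the lower reaction energy is the more negative or less positive one; in the free energies the temperature is 298.15 K and each molecule is an ideal gas at 1 atm; both reactions join two molecules into one; the entropy lost with the free motion of two molecules enters only the free energy, with a plus sign.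

Taken in electronic energy, the reaction energy is -52.1 kcal/mol in the oxazol-2-yl member's case and -50.7 kcal/mol in the difluoromethyl member's, so that the oxazol-2-yl member lies 1.4 kcal/mol lower.

In free energy the oxazol-2-yl member shows a reaction energy of -34.9 kcal/mol, the difluoromethyl member one of -34.8 kcal/mol; with a difference of 0.1 kcal/mol no lower member is named.

The difference, the difluoromethyl member's reaction energy less the oxazol-2-yl member's, is what a formal exchange would cost or give: the difluoromethyl member's reaction forwards together with the oxazol-2-yl member's backwards.

The step from electronic energy to free energy changes the reaction energy of the oxazol-2-yl member by +17.2 kcal/mol and that of the difluoromethyl member by +15.9 kcal/mol; the difference reads +1.4 kcal/mol in electronic energy and +0.1 kcal/mol in free energy and so changes by 1.3 kcal/mol.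

From 41 reactions of this class 37 pairs were formed and counted: one reaction energy shifts by 16.4 kcal/mol and a pair's difference by 1.0 kcal/mol (median sizes); in eight pairs out of ten the difference changes by 1.3 kcal/mol at most; 26 pairs can be ranked in electronic energy, and in free energy the ranking is unchanged in 23, reversed in none and lost, as too close, in 3; this pair was itself counted for the class.

On a further pair from this class, the difference in electronic energy is kept as the estimate in free energy, with 1.3 kcal/mol either way covering eight cases out of ten; of the 26 ranked pairs the ranking survives in 23; a difference changes by 1.0 kcal/mol in the median, a reaction energy on its own shifts by 16.4 kcal/mol: at least twice as much; agreement between the two settings is counted; the accuracy of the harmonic treatment is a separate matter.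

In this pair the difference changes by 1.3 kcal/mol, within the rule's 1.3 kcal/mol; and a ranking is possible in electronic energy (the oxazol-2-yl member lower) but not in free energy.

How often such an estimate holds was counted on some computed cases of the class; for further cases it may hold less often.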